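Picture yourself with only the two drawings in front of you, the allene `C=C=C` and the aminoalcohol `NCCO`. The forecaster thought at once of two hydrogen atoms handed over in a single event. It pictured no charged intermediate and no radical pair.

What do the drawings themselves tell you? With labels the step is `C=[C:8]=[CH2:2].N[CH2:5][CH2:9]O>>C=[CH:8][CH3:2].N/[CH:5]=[CH:9]\O`. C5 bears the amino group and H5. C9 bears the hydroxyl group and H9. C8 is the middle carbon of the allene, and C2 is one of its methylene ends. Between the reactants and the products, C8-H5 forms and C2-H9 forms, while H5-C5 breaks and H9-C9 breaks. C9-C5 rises to a double bond, and C2-C8 drops to a single bond. Count the reacting atoms, C5, H5, C8, C2, H9 and C9, and you have a ring of six. The products are `C=CC` and `N/C=C\O`.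

How high did the forecaster put the barrier? The forecaster reasoned that a thermal handover of two hydrogens between neutral carbon partners should demand distortion of both molecules at once. It expected that cost to keep the barrier above what a polar addition would need. The forecaster argued that lone-pair donation from the amino and hydroxyl groups should weaken the bonds to hydrogen on C5 and C9. It expected this to bring the barrier below that of a purely hydrocarbon version.

Where did it place the transition state? The forecaster expected the step to release energy, because saturating the cumulated double bonds should pay for the dehydrogenation of the aminoalcohol. It reasoned that this release should pull the transition state toward the reactants. It also reasoned that a synchronous reorganisation should hold both hydrogens roughly in the middle between their carbons, so it guessed a central transition state. The forecaster reasoned that C8 would be the better hydrogen acceptor and C5 the better donor. Its guesses for the two lengths, C8-H5 and H9-C9, should be understood as those of hydrogens caught between two carbons.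

Now look at the saddle point of the calculation, beginning with geometry. It shows C2-H9 at 1.37 Å and C8-H5 at 1.45 Å and H9-C9 at 1.37 Å and H5-C5 at 1.29 Å at the transition state. For the bonding you need a convention: the charges are IAO charges and the bond orders are of Wiberg's kind, in the IAO basis, at B3LYP-D3(BJ)/def2-SVP on the data set's geometries. On the forming pair, C2-H9 has made 50% of its change in bond order at the transition state, and C8-H5 has made 40% of its change in bond order. On the breaking pair, H9-C9 has made 51% of its change in bond order, and H5-C5 has made 41% of its change in bond order. On average the four forming and breaking bonds stand at 46% of their change in bond order. The calculation also gives a synchronicity of 0.92 at the transition state. The carbon framework shows a C9-C5 bond order of 1.21 at the transition state and a C2-C8 bond order of 1.38.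

And the energies? A word on bookkeeping comes before them: energies are given in electronic energy at B3LYP-D3/TZVP in the gas phase, unless something else is named, and a barrier is counted from the separate reactants, each as the data set optimised it on its own. The energies are the RGD1 data set's own, at B3LYP-D3/TZVP; the set assigned the saddle point to this reaction with a trained classifier and reports no path followed from it at a DFT level; bond orders and charges are ours, at B3LYP-D3(BJ)/def2-SVP on the data set's geometries. The calculation gives a barrier of 44.7 kcal/mol in electronic energy at B3LYP-D3/TZVP in the gas phase (above the separate reactants, each as the data set optimised it on its own). For the balance between the two sides it gives a reaction energy of -15.5 kcal/mol in electronic energy at B3LYP-D3/TZVP in the gas phase (between the molecules of the two sides, each as the data set optimised it on its own). For the way back it gives a reverse barrier of 60.2 kcal/mol in electronic energy at B3LYP-D3/TZVP in the gas phase (above the separate products, each as the data set optimised it on its own).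

Now go through the guesses one at a time with me. On the height of the climb: the blind forecast of 42.0 kcal/mol for the barrier in electronic energy at B3LYP-D3/TZVP in the gas phase (above the separate reactants, each as the data set optimised it on its own) came out 2.7 kcal/mol too low. On the bond from the middle allene carbon to its new hydrogen: the blind forecast of 1.40 Å for C8-H5 at the transition state came out 0.05 Å too short, which counts as a hit. On the bond to hydrogen at the hydroxyl-bearing carbon: the forecast of 1.32 Å for H9-C9 came out 0.05 Å too short, which counts as a hit. On the position of the saddle point: the blind forecast that the transition state would be central holds: the transition state is central.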